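`N#C[C:9](=O)[CH2:3][CH3:7]`

Notes on one change in a ketone fragmentation. Both reactants carry an ethyl group on a carbonyl carbon, C9. The ethyl group is C3, bonded to C9, and C7, which bears H7. The other group on C9 is what varies: a cyano group in `CCC(=O)C#N`, an acetonyl group in `CCC(=O)CC(C)=O`. The change sits directly on an atom that gains one bond and gives up another. For the cyano member the step as drawn is `N#C[C:9](=O)[CH2:3][CH3:7]>>[CH2:7]=[CH2:3].N#C[CH:9]=O`. C9-H7 forms, C7-H7 breaks, C3-C9 breaks, and C3-C7 rises to a double bond. The four reacting atoms make a ring of four at the saddle point. The products are ethene and an aldehyde that keeps the varied group.

What would one expect from the structures alone? The forecaster pictured H7 as hydride-like while it shifts to C9. It reasoned that anything making C9 accept electron density more readily should lower the barrier. The forecaster judged the acetonyl group to be weakly withdrawing, and it thought the methylene in between would damp its pull on C9. The cyano group, attached directly, was expected to draw density from C9 and to weaken C3-C9 as well. The forecaster concluded that both effects should help the cyano member.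

For the energies, the level is B3LYP-D3/TZVP in the gas phase and the energies are given in electronic energy, unless something else is named; a barrier is counted from the reactant as the data set optimised it on its own. The energies are the RGD1 data set's own, at B3LYP-D3/TZVP; the set assigned each saddle point to its reaction with a trained classifier and reports no path followed from any of them at a DFT level; bond orders and charges are ours, at B3LYP-D3(BJ)/def2-SVP on the data set's geometries. On the two barriers: the barrier in electronic energy at B3LYP-D3/TZVP in the gas phase (above the reactant as the data set optimised it on its own) of the acetonyl member and that of the cyano member lie 0.5 kcal/mol apart, which counts as about the same. On which member sits where: the blind forecast that the cyano member would have the lower barrier does not hold: the barrier in electronic energy at B3LYP-D3/TZVP in the gas phase (above the reactant as the data set optimised it on its own) for the cyano member, 84.9 kcal/mol, and that for the acetonyl member, 84.4 kcal/mol, are about the same.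

Now the two saddle points, for which the charges are IAO charges and the bond orders are of Wiberg's kind, in the IAO basis, at B3LYP-D3(BJ)/def2-SVP on the data set's geometries. The varied group stands on C9. The bond to ask about is C3-C9, set against the two bonds to H7. In the cyano member C9-H7 is further along than C3-C9 at the transition state of the cyano member, and C7-H7 is further along than C3-C9 at the transition state of the cyano member. In the acetonyl member C9-H7 is further along than C3-C9 at the transition state of the acetonyl member, and C7-H7 is further along than C3-C9 at the transition state of the acetonyl member. On how evenly the bonds change: the synchronicity at the transition state of the cyano member, 0.85, is larger than that at the transition state of the acetonyl member, 0.79. Next comes the charge on the shifting hydrogen: the charge on H7 at the transition state of the cyano member, 0.12 e, is more positive than that at the transition state of the acetonyl member, 0.09 e. Both charges are positive, so by this measure the forecaster's picture of H7 as hydride-like does not hold. For the remaining quantities, the two members are about the same in the mean share of their change in bond order that the three forming and breaking bonds have made, the charge on C7, the charge on C3 and the charge on C9, all at the transition state. Finally the product side: the reaction energy in electronic energy at B3LYP-D3/TZVP in the gas phase (between the molecules of the two sides, each as the data set optimised it on its own) for the cyano member, 33.9 kcal/mol, is higher than that for the acetonyl member, 32.5 kcal/mol.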